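Let us write up the bonds to be made and broken, by their atom labels, in `[CH2:1]=[CH:5][CH:9]=[O:4].CCO[CH:2]=[C:6](C)C>>CCO[C@H:2]1[O:4][CH:9]=[CH:5][CH2:1][C:6]1(C)C`. Two new bonds form: C1-C6 joins the methylene end of `[CH2:1]=[CH:5][CH:9]=[O:4]` to the carbon carrying the two methyl groups in `CCO[CH:2]=[C:6](C)C`, and O4-C2 joins the carbonyl oxygen to the carbon carrying the ethoxy group. No bond breaks outright. On the first molecule, C1-C5 drops to a single bond, C9-O4 drops to a single bond and C5-C9 rises to a double bond. On the second molecule, C6-C2 drops to a single bond. The six ring atoms of the product, `CCO[C@H:2]1[O:4][CH:9]=[CH:5][CH2:1][C:6]1(C)C`, are then O4, C9, C5, C1, C6 and C2. As drawn, from left to right, this step is a hetero-Diels-Alder reaction of a heterodiene with an alkene. At the saddle point the reacting atoms form a ring of six atoms, and the shape is endo, with ethoxy as the reference group.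

We locate that saddle point and the minima on both sides at B3LYP-D3(BJ)/def2-SVP, and every other level is a single point on those geometries. The questions on the board are these. How far does the barrier shift when we leave the geometry's own level for each of the others? Which way does each shift go? And what stands at each level for the reaction energy? Here the level is B3LYP-D3(BJ)/def2-SVP in the gas phase, energies are told in electronic energy and a barrier is measured from the separated molecules, save where something else is named.

We take the shifts now, one level at a time. Two levels change the basis set alone. In electronic energy in the gas phase, the change from B3LYP-D3(BJ)/def2-SVP to B3LYP-D3(BJ)/6-31G(d)//B3LYP-D3(BJ)/def2-SVP moves the barrier, counted from the separated molecules, by 0.6 kcal/mol: the two values count as about the same. Then comes the second of these two levels. In electronic energy in the gas phase, the change from B3LYP-D3(BJ)/def2-SVP to B3LYP-D3(BJ)/def2-TZVP//B3LYP-D3(BJ)/def2-SVP raises the barrier, counted from the separated molecules, by 4.7 kcal/mol. Now another functional enters, on another basis set as well. In electronic energy in the gas phase, the change from B3LYP-D3(BJ)/def2-SVP to M06-2X/6-31G(d)//B3LYP-D3(BJ)/def2-SVP raises the barrier, counted from the separated molecules, by 2.4 kcal/mol. A third functional ends the list, taken on two basis sets. In electronic energy in the gas phase, the change from B3LYP-D3(BJ)/def2-SVP to ωB97X-D/6-311+G(d,p)//B3LYP-D3(BJ)/def2-SVP raises the barrier, counted from the separated molecules, by 4.9 kcal/mol. The last level on our list keeps the geometry's own basis set. In electronic energy in the gas phase, the change from B3LYP-D3(BJ)/def2-SVP to ωB97X-D/def2-SVP//B3LYP-D3(BJ)/def2-SVP raises the barrier, counted from the separated molecules, by 2.6 kcal/mol.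

With the shifts on the board, we write the barriers themselves beside them, in the same order of levels. Level after level on the same structures (the saddle point and the minima on both sides, from B3LYP-D3(BJ)/def2-SVP), the barrier in electronic energy above the separated molecules in the gas phase reads 10.6 kcal/mol at B3LYP-D3(BJ)/def2-SVP, 11.2 kcal/mol at B3LYP-D3(BJ)/6-31G(d), 15.3 kcal/mol at B3LYP-D3(BJ)/def2-TZVP, 13.0 kcal/mol at M06-2X/6-31G(d), 15.5 kcal/mol at ωB97X-D/6-311+G(d,p) and 13.2 kcal/mol at ωB97X-D/def2-SVP.

There remains the other end of the path: `CCO[C@H]1OC=CCC1(C)C` against the two separate starting molecules. For the geometry's own level we write down a reaction energy that comes to -35.5 kcal/mol in electronic energy between the separate, relaxed molecules of the two sides at B3LYP-D3(BJ)/def2-SVP in the gas phase. With the basis set changed alone, we have a reaction energy that comes to -34.3 kcal/mol in electronic energy between the separate, relaxed molecules of the two sides at B3LYP-D3(BJ)/6-31G(d)//B3LYP-D3(BJ)/def2-SVP in the gas phase, and then a reaction energy that comes to -27.5 kcal/mol in electronic energy between the separate, relaxed molecules of the two sides at B3LYP-D3(BJ)/def2-TZVP//B3LYP-D3(BJ)/def2-SVP in the gas phase. The level with the second functional brings a reaction energy that comes to -43.0 kcal/mol in electronic energy between the separate, relaxed molecules of the two sides at M06-2X/6-31G(d)//B3LYP-D3(BJ)/def2-SVP in the gas phase. For the third functional, the two entries are a reaction energy that comes to -35.3 kcal/mol in electronic energy between the separate, relaxed molecules of the two sides at ωB97X-D/6-311+G(d,p)//B3LYP-D3(BJ)/def2-SVP in the gas phase and a reaction energy that comes to -41.4 kcal/mol in electronic energy between the separate, relaxed molecules of the two sides at ωB97X-D/def2-SVP//B3LYP-D3(BJ)/def2-SVP in the gas phase.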